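Every bond stays where it was, and the final form is drawn just as the starting form is. You ask: which of two molecules pays more to send one ring past another? The step, each time, is a biaryl-type turn through the plane. The first is `[c:7]1([CH2:11]C)n[n:2][c:13]([n:4]1-[c:12]1[cH:9]ccc[c:5]1[F:8])[CH:6]1CCN(C[CH2:10]1)c1ccccc1`, compound P, where nitrogen N4 of a five-membered triazole ring holds a fluorinated benzene ring through N4-C12. The origin of the energies and structures is OrbMol v2, a neural network potential. The second is `c1cc(ccc1-c1c(COc2c[cH:22][c:16](-[c:14]3[n:20]c4cc(C(O)=O)ccc4[n:15]3C3[CH2:18]CCCC3)[c:21]([F:19])c2)cc(C(=O)N)cc1)Cl`, compound Q, where carbon C14 of a benzimidazole holds a fluorinated benzene ring through C14-C16.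

In both, then, the axis joins a five-membered aromatic ring to a benzene ring. They part at the five-membered side: compound P turns about a ring nitrogen held between two ring carbons, and compound Q turns about a ring carbon held between two ring nitrogens. Next to the axis of compound P, C7 bears a methylene carbon, C13 bears a branched alkyl carbon, C5 bears a fluorine and C9 bears a hydrogen. That methylene carbon belongs to an ethyl group, and the branched carbon belongs to a piperidine. Of the four atoms beside the axis of compound Q, N15 bears a branched alkyl carbon, N20 is bare, C21 bears a fluorine and C22 bears a hydrogen. That branched carbon belongs to a cyclohexyl ring. The molecules differ in more than the groups beside the axis. The piperidine of compound P carries a phenyl group on its nitrogen, while compound Q has a carboxylic acid on its fused benzene ring and an oxygen-methylene link to a chlorinated biphenyl bearing an amide.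

Follow compound P through its turn. The twist about N4-C12 of compound P is about 70° in the starting form, 1° at the top of the barrier and about 80° in the final form. The torsion angle C7-N4-C12-C5 of compound P is -178° at the top of the barrier. At the top of the barrier C7 of compound P faces C9 and C13 faces C5. Here H11 sits on the ethyl methylene, and H9 sits on C9. Where C7 of compound P passes C9, H11···H9 closes to 1.77 Å at the top of the barrier. H6 sits on C6, the piperidine carbon bonded to C13. At the top of the barrier, where C13 of compound P meets C5, H6···F8 is down to 2.02 Å. A turn about C13-C6 of compound P comes with the motion, and at the top of the barrier the torsion N2-C13-C6-C10 of compound P comes to 98°. In the starting form the angle N4-C12-C9 of compound P is 121°, at the top of the barrier 119°, in the final form 122°.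

Now for the energies. Energies are gas-phase electronic energy, measured from the starting minimum. The whole passage takes a barrier of 21.8 kcal/mol for compound P. A single starting conformer stands behind each barrier. The end of compound P lies at 0.2 kcal/mol against the start, which counts as level.

Compound Q goes through the same stages. The twist of one ring against the other of compound Q reads 2° at the top of the barrier, against about 85° in the starting form and about 75° in the final form. The dihedral angle N15-C14-C16-C21 of compound Q is 179° at the top of the barrier. At the top of the barrier N15 of compound Q faces C22 and N20 faces C21. H18 sits on a cyclohexyl carbon one bond along from the carbon on N15, and H22 sits on C22. Where N15 of compound Q passes C22, the nearest approach is H18···H22 at 1.86 Å. Where N20 of compound Q passes C21, N20···F19 closes to 2.58 Å at the top of the barrier. The angle C14-C16-C22 of compound Q reads 125° at the top of the barrier, against 121° in the starting form and 123° in the final form. C14-C16 of compound Q keeps the value 1.48 Å from start to end. Its turn involves a climb of 9.8 kcal/mol to the saddle point for compound Q. End minus start of compound Q is 0.7 kcal/mol, too little to call one the lower. One way over the top was located per molecule, and more may exist. Each figure above belongs to that one path per molecule. The potential approximates ωB97M-V in def2-TZVPD. Here, then, is the answer to your question. Compound Q passes over a barrier 12.0 kcal/mol lower than that of compound P.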